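`C/[N+:4]([CH2-:3])=[CH:6]/C.C[C:8]#[C:9]C(F)(F)F>>C[N:4]1[CH2:3][C:8](C)=[C:9](C(F)(F)F)[C@@H:6]1C`

`C/[N+:4]([CH2-:3])=[CH:6]/C.CO[C:9]#[C:8]C>>CO[C:9]1=[C:8](C)[CH2:3][N:4](C)[C@H:6]1C`

The pair shown is made of two reactions of a single class: from left to right as drawn, a 1,3-dipolar cycloaddition of an azomethine ylide to an alkyne each time.

One group separates the two drawings: the trifluoromethyl member carries a trifluoromethyl group on C9 of the alkyne, and the methoxy member carries a methoxy group there, bonded through its oxygen. On the left-hand side of each reaction stand two separate molecules. One is the azomethine ylide, the same in both members: N4 holds a positive formal charge and a double bond to C6, and the methylene end C3 bonded to it holds the negative charge. The other is the alkyne, with a triple bond C8-C9 and a methyl group on C8. On the right-hand side stands one molecule, a five-membered ring of N4, C3, C8, C9 and C6, with no formal charges. Two new bonds form, C6-C9 and C3-C8. The C6-N4 double bond drops to a single bond. C8-C9 drops from a triple to a double bond, and that double bond lies in the ring. The changed group stands directly on C9 on both sides, on an atom whose bonds change: on the left it ends the alkyne, and on the right it stands on a ring carbon bonded to C6 and C8.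

Reactants and products keep the structures optimised at B3LYP-D3(BJ)/def2-SVP, where their harmonic frequencies are computed as well; what is compared throughout is the reaction energy at B3LYP-D3(BJ)/def2-SVP in the gas phase; lower means more negative or less positive, and a lower member is named only where the two differ by more than 1.0 kcal/mol; for both members the reaction energy is taken between the separate, relaxed molecules of the two sides, right-hand side less left-hand side; free energy is meant at 298.15 K, with each molecule as an ideal gas at 1 atm; two molecules end as one in both reactions: translation and rotation are given up for vibration, a loss of entropy that the free energy counts and the electronic energy does not.

The trifluoromethyl member's reaction energy in electronic energy amounts to -88.0 kcal/mol, the methoxy member's to -89.5 kcal/mol: the methoxy member is lower in reaction energy by 1.5 kcal/mol.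

In free energy the reaction energy of the trifluoromethyl member is -68.8 kcal/mol and that of the methoxy member -68.9 kcal/mol; the two differ by 0.1 kcal/mol: too close to call.

Subtracting the trifluoromethyl member's reaction energy from the methoxy member's gives the energy of a formal exchange: the methoxy member's reaction forwards, the trifluoromethyl member's backwards.

As the kind of energy changes, the trifluoromethyl member's reaction energy shifts by +19.2 kcal/mol, the methoxy member's by +20.6 kcal/mol; with its sign, the difference is -1.5 kcal/mol before and -0.1 kcal/mol after the change, 1.4 kcal/mol apart.

From 374 reactions of this class 545 pairs were formed and counted: the median sizes are 17.7 kcal/mol for the shift of a reaction energy and 0.7 kcal/mol for the change of a difference; in eight pairs out of ten the change stays at 1.6 kcal/mol or less; for the 468 pairs that can be ranked in electronic energy, the ranking in free energy is the same in 429, reversed in none and too close to call in 39; that count includes this pair.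

If the pair is a new one of this class, the difference in electronic energy serves as the estimate in free energy, to within 1.6 kcal/mol eight times out of ten; the lower member stays the lower in 429 of 468 pairs that can be ranked; for a single reaction energy the median shift is 17.7 kcal/mol, two times the difference's 0.7 kcal/mol or more; the counts compare one setting with the other and give no verdict on the harmonic treatment.

This pair's own difference changes by 1.4 kcal/mol between the two settings, within the rule's 1.6 kcal/mol; and a ranking is possible in electronic energy (the methoxy member lower) but not in free energy.

How often such an estimate holds was counted on some computed cases of the class; for further cases it may hold less often.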